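`Br[C:6]([CH:9]=[CH2:7])=[CH2:3].COC[CH:5]=[S:1]`

Both reactions start from the same diene, `Br[C:6]([CH:9]=[CH2:7])=[CH2:3]`, which carries bromine on C6. In both, this diene meets a partner with a carbon-sulfur double bond, C5-S1. C3-C5 forms and C7-S1 forms in the same step, and a ring of six atoms closes. C6-C9 rises to a double bond, and C3-C6, C7-C9 and C5-S1 each drop to a single bond. The reaction of the methoxymethyl member, as drawn, is `Br[C:6]([CH:9]=[CH2:7])=[CH2:3].COC[CH:5]=[S:1]>>COC[C@@H:5]1[CH2:3][C:6](Br)=[CH:9][CH2:7][S:1]1`.

What differs is one group, and it stands on C5. The methoxymethyl member has the partner `COC[CH:5]=[S:1]`, and the oxazol-2-yl member has the partner `[S:1]=[CH:5]c1ncco1`. C5 gains a bond, C3-C5, and it also belongs to C5-S1. The change therefore sits directly on a reacting atom. What does it do to the barrier, and what does it do to each of the two new bonds?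

The barrier comes first. Energies are given in electronic energy at ωB97M-V/def2-TZVP//B3LYP-D3(BJ)/def2-SVP in the gas phase and a barrier is counted from the separated molecules, unless something else is named. The members are compared by their exo transition states, and the endo ones are left out. In the calculation, from the oxazol-2-yl member to the methoxymethyl member the barrier in electronic energy above the separated molecules at ωB97M-V/def2-TZVP//B3LYP-D3(BJ)/def2-SVP in the gas phase goes up by 1.7 kcal/mol, from 7.0 kcal/mol to 8.7 kcal/mol.

How far does that difference hang on the level? For the barriers at the geometry's own level, the calculation finds that the barrier in electronic energy above the separated molecules at B3LYP-D3(BJ)/def2-SVP in the gas phase for the oxazol-2-yl member, 1.6 kcal/mol, and that for the methoxymethyl member, 1.9 kcal/mol, are about the same.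

What does each transition state look like, then? Charges are IAO charges and bond orders are Wiberg bond orders in the IAO basis, at B3LYP-D3(BJ)/def2-SVP. C3-C5 is the new bond that reaches the carbon bearing the group, and C7-S1 is the other new bond. Which of them has come further in each member? At the transition state of the oxazol-2-yl member, C7-S1 is further along than C3-C5, and at the transition state of the methoxymethyl member, C3-C5 and C7-S1 are about equally far along.

How evenly do the two bonds change? Computed for the two transition states, the synchronicity at the transition state of the oxazol-2-yl member, 0.61, is smaller than that at the transition state of the methoxymethyl member, 0.95.

How much of the change have they made by this point? Here the mean share of their change in bond order that the two forming bonds have made at the transition state of the oxazol-2-yl member, 36%, is larger than that at the transition state of the methoxymethyl member, 30%. Along the path, the transition state is early in both members.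

How does the charge on the carbons of the new bonds compare? On the carbon bearing the group, the charge on C5 at the transition state of the methoxymethyl member, -0.23 e, is more positive than that at the transition state of the oxazol-2-yl member, -0.30 e. On C7, the charge on C7 at the transition state of the oxazol-2-yl member, -0.24 e, and that at the transition state of the methoxymethyl member, -0.23 e, are about the same.

Where does each reaction end, once the ring has closed? The calculation has it that the reaction energy in electronic energy between the separate, relaxed molecules of the two sides at ωB97M-V/def2-TZVP//B3LYP-D3(BJ)/def2-SVP in the gas phase for the methoxymethyl member, -47.2 kcal/mol, is lower than that for the oxazol-2-yl member, -44.5 kcal/mol.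

One reacting atom remains. S1 stands at the other end of C5-S1 from the group, and C7-S1 closes on it. What charge does it carry in each member? The optimised structures give that the charge on S1 at the transition state of the oxazol-2-yl member, 0.12 e, is more positive than that at the transition state of the methoxymethyl member, -0.07 e.

Does the charge on S1 go along with the barrier here?

In this pair the lower barrier in electronic energy above the separated molecules at ωB97M-V/def2-TZVP//B3LYP-D3(BJ)/def2-SVP in the gas phase goes with the more positive charge on S1 at the transition state.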